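Start with what is drawn. The diene is `CCS/[CH:3]=[CH:4]/[CH:9]=[CH2:5]`: an ethylthio group sits on the terminus C3, the other terminus C5 is a bare methylene end, and C4 and C9 are the inner carbons. The partner is the aldehyde `FC(F)[CH:7]=[O:2]`: C7 carries the difluoromethyl group and one hydrogen, and O2 is doubly bonded to C7. The ends that can join are C3 and C5 on one side, C7 and O2 on the other.

There are two ways to join them. On the meta paths C5-C7 forms and C3-O2 forms: `CCS/[CH:3]=[CH:4]/[CH:9]=[CH2:5].FC(F)[CH:7]=[O:2]>>CCS[C@H:3]1[CH:4]=[CH:9][CH2:5][C@@H:7](C(F)F)[O:2]1`. In that product ring C3 bears both the sulfur and the ring oxygen. On the ortho paths C3-C7 forms and C5-O2 forms: `CCS/[CH:3]=[CH:4]/[CH:9]=[CH2:5].FC(F)[CH:7]=[O:2]>>CCS[C@@H:3]1[CH:4]=[CH:9][CH2:5][O:2][C@H:7]1C(F)F`. There the carbon with the difluoromethyl group stands next to the carbon with sulfur, and the ring oxygen joins the methylene end. Either way C7-O2, C3-C4 and C5-C9 drop to single bonds and C4-C9 rises to a double bond. Each regiochemistry comes in an endo and an exo shape, and the reacting atoms form a ring of six atoms at all four transition states. That makes four rival paths: endo meta, exo meta, endo ortho, exo ortho.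

The forecaster reasoned that the difluoromethyl group would make C7 a strong electrophile. It reasoned that the ethylthio group would concentrate nucleophilic character at C5. The forecaster expected that C5 would pair with C7 and O2 with C3, and it thought that the two heteroatoms sharing a ring carbon would help the meta pairing. The ortho paths should be clearly higher, since they would pair C7 with the less nucleophilic terminus. The endo meta path should have the lower barrier of the meta pair, with the difluoromethyl group close to the diene. The exo ortho path should have the lower barrier of the ortho pair, with the endo shape placing the difluoromethyl and ethylthio groups on adjacent forming centres.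

Energies are given in electronic energy at ωB97M-V/def2-TZVP//B3LYP-D3(BJ)/def2-SVP in the gas phase and a barrier is counted from the separated molecules, unless something else is named. As to the sequence of the four paths, the blind forecast that the barriers would rise in the order the endo meta path, the exo meta path, the exo ortho path and the endo ortho path holds as far as the calculation tells them apart: in rising order of the barrier in electronic energy above the separated molecules at ωB97M-V/def2-TZVP//B3LYP-D3(BJ)/def2-SVP in the gas phase: the exo meta path, 13.2 kcal/mol, and the endo meta path, 13.3 kcal/mol, about the same; the exo ortho path, 22.9 kcal/mol, and the endo ortho path, 23.0 kcal/mol, about the same.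

Next, the geometry of each transition state. Bond orders are Wiberg bond orders in the IAO basis, at B3LYP-D3(BJ)/def2-SVP.

The endo meta saddle point has lengths of 1.89 Å for C5-C7 and 2.39 Å for C3-O2 at the transition state of the endo meta path. In bond order, C5-C7 stands at 53% of its change in bond order, and C3-O2 stands at 18% of its change in bond order. At the transition state of the endo meta path, C5-C7 is further along than C3-O2, and the transition state of the endo meta path is early.

Its exo partner shows lengths of 1.93 Å for C5-C7 and 2.34 Å for C3-O2 at the transition state of the exo meta path. In bond order, C5-C7 stands at 52% of its change in bond order, and C3-O2 stands at 20% of its change in bond order. At the transition state of the exo meta path, C5-C7 is further along than C3-O2, and the transition state of the exo meta path is early.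

On to the ortho pair, where the bonds in play are C3-C7 and C5-O2. The exo ortho saddle point has lengths of 2.15 Å for C3-C7 and 1.97 Å for C5-O2 at the transition state of the exo ortho path. Its bond orders read like this: C3-C7 stands at 42% of its change in bond order, and C5-O2 stands at 41% of its change in bond order. The transition state of the exo ortho path is central.

The endo ortho structure shows lengths of 2.09 Å for C3-C7 and 1.97 Å for C5-O2 at the transition state of the endo ortho path. Here C3-C7 stands at 45% of its change in bond order, and C5-O2 stands at 40% of its change in bond order. The transition state of the endo ortho path is central.

Now the two meta paths side by side: the barrier in electronic energy above the separated molecules at ωB97M-V/def2-TZVP//B3LYP-D3(BJ)/def2-SVP in the gas phase of the endo meta path and that of the exo meta path lie 0.1 kcal/mol apart, which counts as about the same. The exo meta path and the endo meta path lie too close to name a winner.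

Across the fork in regiochemistry, the barrier in electronic energy above the separated molecules at ωB97M-V/def2-TZVP//B3LYP-D3(BJ)/def2-SVP in the gas phase of the exo meta path lies 9.7 kcal/mol below that of the exo ortho path. For the remaining ortho path, the barrier in electronic energy above the separated molecules at ωB97M-V/def2-TZVP//B3LYP-D3(BJ)/def2-SVP in the gas phase of the exo meta path lies 9.8 kcal/mol below that of the endo ortho path.

Now the four products. In rising order of the reaction energy in electronic energy between the separate, relaxed molecules of the two sides at ωB97M-V/def2-TZVP//B3LYP-D3(BJ)/def2-SVP in the gas phase: the exo meta path, -36.0 kcal/mol; the endo meta path, -33.8 kcal/mol; the endo ortho path, -31.2 kcal/mol, and the exo ortho path, -30.5 kcal/mol, about the same.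

Does the reaction energy go along with the barrier here?

Among the four paths, in every pair that differs in both, the lower barrier in electronic energy above the separated molecules at ωB97M-V/def2-TZVP//B3LYP-D3(BJ)/def2-SVP in the gas phase goes with the lower reaction energy between the separate, relaxed molecules of the two sides.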